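`CS[C:4](=[S:7])[O:6][CH2:3][CH2:9]CC#N>>CS[C:4]([SH:7])=[O:6].N#CC[CH:9]=[CH2:3]`

`CS[C:4](=[S:7])[O:6][CH2:3][CH2:9]c1ccc(C)cc1>>CS[C:4]([SH:7])=[O:6].Cc1ccc([CH:9]=[CH2:3])cc1`

As drawn, from left to right, either reaction is a Chugaev elimination.

The single change between the two structures is the group on C9: a cyanomethyl group in the cyanomethyl member, a 4-methylphenyl group in the 4-methylphenyl member. C9 is itself a reacting atom: it gives up its bond to H9 and ends doubly bonded to C3. In all else the two reactants are alike. Each is a xanthate ester, in which C4 bears a methylthio group, a double bond to S7 and a single bond to O6, and O6 leads through the methylene carbon C3 to C9. In both members the H9-S7 bond forms, the H9-C9 bond breaks and the C3-O6 bond breaks. The C9-C3 bond rises to a double bond, the O6-C4 bond rises to a double bond, and the C4-S7 bond drops to a single bond. The reacting atoms H9, S7, C4, O6, C3 and C9 form a ring of six atoms at the transition state. Each reaction gives two products. One is common to both members: C4 now holds the carbonyl oxygen O6, the methylthio group and S7, which carries the former H9. The other is an alkene with C3 as its methylene end and the varied group on C9.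

Each structure is the one optimised at B3LYP-D3(BJ)/def2-SVP, whatever the level of its energy; a gap is called only where it is larger than 1.0 kcal/mol; either member's barrier starts from the reactant at its lowest located minimum; the barriers are given in electronic energy, in the gas phase.

At B3LYP-D3(BJ)/def2-SVP, the cyanomethyl member has a barrier of 41.0 kcal/mol and the 4-methylphenyl member one of 38.0 kcal/mol, a gap of 3.0 kcal/mol with the 4-methylphenyl member as the lower.

At B3LYP-D3(BJ)/def2-TZVP one finds a barrier of 38.7 kcal/mol for the cyanomethyl member and of 36.8 kcal/mol for the 4-methylphenyl member; the gap is 1.9 kcal/mol, and the lower barrier is the 4-methylphenyl member's.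

Going from B3LYP-D3(BJ)/def2-SVP to B3LYP-D3(BJ)/def2-TZVP, the barrier of the cyanomethyl member moves by -2.3 kcal/mol, that of the 4-methylphenyl member by -1.2 kcal/mol: the gap (the 4-methylphenyl member's barrier less the cyanomethyl member's) goes from -3.0 kcal/mol to -1.9 kcal/mol and so moves by 1.1 kcal/mol.

Across 75 counted pairs of 92 reactions in this class, by size, the median move is 1.8 kcal/mol for a barrier and 0.6 kcal/mol for a gap, and eight gaps of ten move by 1.1 kcal/mol or less; counted over the 56 pairs whose gap is called at B3LYP-D3(BJ)/def2-SVP: the same order at B3LYP-D3(BJ)/def2-TZVP in 43, the other order in none, too close to call in 13; this pair is among those counted.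

When a further pair of the class is taken up, what the gap is at B3LYP-D3(BJ)/def2-SVP serves as the estimate at B3LYP-D3(BJ)/def2-TZVP, and eight of ten stay within 1.1 kcal/mol of that; a single barrier is another matter: its median move, 1.8 kcal/mol, is at least twice the gap's, 0.6 kcal/mol; these numbers leave aside how near either level comes to the truth.

This pair's gap moves by 1.1 kcal/mol, within the allowance of 1.1 kcal/mol; the pair's order holds: the 4-methylphenyl member has the lower barrier at B3LYP-D3(BJ)/def2-SVP and at B3LYP-D3(BJ)/def2-TZVP.

How often such an estimate holds was counted on some computed cases of the class; for further cases it may hold less often.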